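Look first at what sits on the reacting atoms in `Fc1ccc([N:3]=[N+:2]=[N-:7])cc1.CS[C:9]#[CH:1]>>CS[c:9]1[n:3](-c2ccc(F)cc2)[n:2][n:7][cH:1]1`. On the left, N3 carries the fluorophenyl ring and is bonded to N2, and N2 is bonded to the terminal N7. In the partner, C9 carries the methylthio group, while C1, the other end of the triple bond, carries a hydrogen. What has to happen? N3-C9 and N7-C1 are the two new bonds. C9-C1 is drawn as a triple bond on the left and stands inside the new ring on the right. In the product, C9 still carries the sulfur and N3 still carries the fluorophenyl ring, so those two groups stand on neighbouring ring atoms.

The step drawn here, read from left to right, is a 1,3-dipolar cycloaddition of an azide to an alkyne.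

At the saddle point, the reacting atoms N3, N2, N7, C1 and C9 form a ring of five atoms. That saddle point and the minima on both sides were optimised at B3LYP-D3(BJ)/def2-SVP, and every other level you meet today is a single point on those geometries. So two questions are open. How high is the barrier, and how far does its number differ from level to level?

Energies are given in electronic energy at B3LYP-D3(BJ)/def2-SVP in the gas phase and a barrier is counted from the separated molecules, unless something else is named. Start with the level of the geometries, where the calculation arrives at a barrier that comes to 12.4 kcal/mol in electronic energy above the separated molecules at B3LYP-D3(BJ)/def2-SVP in the gas phase. And the step as a whole? For that you have a reaction energy of -70.8 kcal/mol in electronic energy between the separate, relaxed molecules of the two sides at B3LYP-D3(BJ)/def2-SVP in the gas phase.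

What does M06-2X/6-311+G(d,p) make of the same structures? A single point there returns a barrier that comes to 18.8 kcal/mol in electronic energy above the separated molecules at M06-2X/6-311+G(d,p)//B3LYP-D3(BJ)/def2-SVP in the gas phase. For the two sides of the step, you read a reaction energy of -71.1 kcal/mol in electronic energy between the separate, relaxed molecules of the two sides at M06-2X/6-311+G(d,p)//B3LYP-D3(BJ)/def2-SVP in the gas phase. How far is that barrier from the one you started with? From B3LYP-D3(BJ)/def2-SVP to M06-2X/6-311+G(d,p)//B3LYP-D3(BJ)/def2-SVP the barrier, counted from the separated molecules, rises by 6.4 kcal/mol; both barriers are in electronic energy in the gas phase.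

Now take ωB97M-V/def2-TZVP, again on the same structures. Its single points yield a barrier that comes to 18.8 kcal/mol in electronic energy above the separated molecules at ωB97M-V/def2-TZVP//B3LYP-D3(BJ)/def2-SVP in the gas phase. Beside that barrier, write down a reaction energy of -71.2 kcal/mol in electronic energy between the separate, relaxed molecules of the two sides at ωB97M-V/def2-TZVP//B3LYP-D3(BJ)/def2-SVP in the gas phase. And the distance from the level of the geometries? From B3LYP-D3(BJ)/def2-SVP to ωB97M-V/def2-TZVP//B3LYP-D3(BJ)/def2-SVP the barrier, counted from the separated molecules, rises by 6.4 kcal/mol; both barriers are in electronic energy in the gas phase.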